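I read the drawing first: `CC(C)/[CH:1]=[S+:7]/[O-:3].CC[C:2](C)=[CH2:9]>>CC[C@@:2]1(C)[C@H:1](C(C)C)[S:7][O:3][CH2:9]1`. C1 carries an isopropyl group and one hydrogen, and it is double-bonded to S7, which carries O3. S7 has the formal positive charge and O3 the formal negative charge. On the other partner, C2 carries a methyl group and an ethyl group, and C9 is a methylene end. The step drawn here, read from left to right, is a 1,3-dipolar cycloaddition of a sulfine (a thiocarbonyl oxide) to an alkene. Now I do the bookkeeping. C1-C2 forms. O3-C9 forms. C1-S7 drops to a single bond. C2-C9 drops to a single bond. The product ring holds C1, C2, C9, O3 and S7, so it has five members. The reacting atoms form a ring of five atoms at the transition state, and the shape is endo, with methyl as the reference group.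

Two questions are open. How high does this saddle point stand above the starting molecules? And what becomes of that number when I change the kind of energy?

One convention comes first: energies are given in electronic energy at ωB97M-V/def2-TZVP//B3LYP-D3(BJ)/def2-SVP in the gas phase, unless something else is named, and a barrier is counted from the separated molecules. The calculation finds a 24.0 kcal/mol barrier in electronic energy above the separated molecules at ωB97M-V/def2-TZVP//B3LYP-D3(BJ)/def2-SVP in the gas phase. That is my starting point.

Zero-point energy is my next stop. The same saddle point carries a 25.5 kcal/mol barrier in electronic energy with zero-point energy above the separated molecules at ωB97M-V/def2-TZVP//B3LYP-D3(BJ)/def2-SVP in the gas phase. Going from electronic energy to electronic energy with zero-point energy at B3LYP-D3(BJ)/def2-SVP in the gas phase raises the barrier, counted from the separated molecules, by 1.5 kcal/mol.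

Now enthalpy. The enthalpy of activation is the difference in enthalpy between the transition state and the separated molecules. For this step I write down a 24.8 kcal/mol barrier in enthalpy above the separated molecules at ωB97M-V/def2-TZVP//B3LYP-D3(BJ)/def2-SVP in the gas phase. Going from electronic energy to enthalpy at B3LYP-D3(BJ)/def2-SVP in the gas phase moves the barrier, counted from the separated molecules, by 0.8 kcal/mol, which counts as about the same.

Free energy is next, in its harmonic form. The calculation places this step at a 39.1 kcal/mol barrier in free energy (harmonic, 1 atm) above the separated molecules at ωB97M-V/def2-TZVP//B3LYP-D3(BJ)/def2-SVP in the gas phase. Going from electronic energy to free energy (harmonic, 1 atm) at B3LYP-D3(BJ)/def2-SVP in the gas phase raises the barrier, counted from the separated molecules, by 15.1 kcal/mol.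

Now the low modes. Their treatment after Grimme yields a 39.5 kcal/mol barrier in free energy (low modes after Grimme, 1 atm) above the separated molecules at ωB97M-V/def2-TZVP//B3LYP-D3(BJ)/def2-SVP in the gas phase. Going from electronic energy to free energy (low modes after Grimme, 1 atm) at B3LYP-D3(BJ)/def2-SVP in the gas phase raises the barrier, counted from the separated molecules, by 15.5 kcal/mol.

Last comes the standard state. The harmonic treatment now yields a 37.2 kcal/mol barrier in free energy (harmonic, 1 M) above the separated molecules at ωB97M-V/def2-TZVP//B3LYP-D3(BJ)/def2-SVP in the gas phase. With the low modes after Grimme, I note a 37.6 kcal/mol barrier in free energy (low modes after Grimme, 1 M) above the separated molecules at ωB97M-V/def2-TZVP//B3LYP-D3(BJ)/def2-SVP in the gas phase.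

Where does the step lead? The step has a reaction energy in electronic energy between the minima at the two ends of the path at B3LYP-D3(BJ)/def2-SVP in the gas phase that comes to -30.3 kcal/mol. The path shows a reaction energy in electronic energy between the minima at the two ends of the path at ωB97M-V/def2-TZVP//B3LYP-D3(BJ)/def2-SVP in the gas phase that comes to -25.7 kcal/mol.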